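The forecaster could see the drawn structures, the two bonds that change, the level of theory and the medium. It could see no number from the calculation. The reaction as drawn is `CC([C@H]1[C@@H]([C@@H](N([C@@H]1C(O)=O)C(C1CCCCC1)=O)c1ccccc1)[N:9](Cc1cc(C(C)(C)C)cnc1OC)CCC[CH2:7][Br:3])(C)C>>[C@@H]1([C@H]([C@H](C(C)(C)C)[C@@H](C(=O)O)N1C(C1CCCCC1)=O)[N+:9]1(Cc2cc(cnc2OC)C(C)(C)C)CCC[CH2:7]1)c1ccccc1.[Br-:3]`. In kind, the step is a displacement of bromide by an amine of the same chain, which closes a ring.

What does the drawing hold? N9 carries three carbon groups: a pyridylmethyl arm, a ring carbon, and a chain of four carbons whose terminal carbon C7 bears Br3. The neighbours of that ring carbon bear a tert-butyl group and a phenyl group. N9-C7 forms and C7-Br3 breaks. The product has a new five-membered ring with a positive formal charge, next to a bromide anion.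

How high should the barrier be, and how stretched the two bonds? The forecaster reasoned that a neutral molecule would become an ion pair here. It argued that in the gas phase only the attraction within the pair would pay for separating the charges. The forecaster concluded that the transition state should be late, with the carbon-bromine bond stretched and considerable charge on the departing bromide. The forecaster expected the tether of three methylene groups to moderate the barrier, and it expected the closure of a five-membered ring to help as well. It judged that the groups around N9 would raise the energy as that centre became four-coordinate. It thought the large polarizable framework would offset part of that cost. The forecaster expected the nitrogen-carbon distance to be moderately longer than its final length.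

Now the energies. Both energies and geometries stem from OrbMol v2, a neural network potential. Barriers count from the minimum at the start of the path, in gas-phase electronic energy.

How high is the barrier? The computation shows a 23.1 kcal/mol barrier. The blind forecast of 26.0 kcal/mol for the barrier lay 2.9 kcal/mol too high. A single initial conformer stands behind the barrier.

The next question is the energy of the step as a whole. Here the computed structures yield a reaction energy of -1.4 kcal/mol, between the two end minima, with the products together as an ion pair.

What of the two bonds that change? GFN2-xTB provided the bond orders, of Wiberg's kind. The saddle point carries a bond order of 0.59 for C7-Br3 at the saddle point and a bond order of 0.27 for N9-C7. By these bond orders, the transition state lies earlier than the forecaster expected.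

And the distances? For the bond to bromine, the structures show C7-Br3 at 1.96 Å at the path's reactant end and a C7-Br3 distance of 2.48 Å at the saddle point. The forecast of 2.60 Å for C7-Br3 ended up 0.12 Å too long.

The new ring bond shows N9-C7 at 1.52 Å at the end of the path beside N9-C7 of length 2.15 Å at the transition state. The guess of 2.05 Å for N9-C7 ended up 0.10 Å too short. The potential was built to copy ωB97M-V with def2-TZVPD.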